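`CC[C:6]1=[CH:2][CH2:5][N:9]=[N:7][C@H:1]1c1ccccc1`

The phenyl group on C1 and the ethyl group on C6 are the substituents to read off `CC[C:6]1=[CH:2][CH2:5][N:9]=[N:7][C@H:1]1c1ccccc1>>CC/[C:6]([CH:2]=[CH2:5])=[CH:1]\c1ccccc1.[N:9]#[N:7]`. As drawn, from left to right, this step is a retro-Diels-Alder loss of dinitrogen from a 3,6-dihydropyridazine to a diene. The reactant is a six-membered ring running C1, C6, C2, C5, N9, N7 and back to C1. It holds one carbon-carbon double bond, C2-C6, and one nitrogen-nitrogen double bond, N7-N9. C1 is drawn as a stereocentre and carries one hydrogen beside the phenyl group. C6 carries the ethyl group and no hydrogen. C2 carries one hydrogen. C5 is a methylene group with no substituent, and it stands between C2 and N9. The two nitrogens carry nothing beyond their ring bonds. Two bonds break: C5-N9 and C1-N7, the two single bonds that tie the nitrogens to carbon. The ring opens at both places and the nitrogens come off as one molecule of dinitrogen, in which N7-N9 rises to a triple bond. In the carbon chain C2-C6 drops to a single bond, while C5-C2 and C6-C1 each rise to a double bond. The product is an open-chain diene: C5 is now a methylene end, and C1, with its phenyl group and one hydrogen, is now a doubly bonded carbon. In this class one molecule passes through the saddle point; level, geometries and harmonic frequencies: B3LYP-D3(BJ)/def2-SVP; an ideal gas, 298.15 K, 1 atm; barriers count from the reactant at its lowest located minimum. A Gibbs free energy of activation adds to the electronic barrier the changes in zero-point energy, thermal enthalpy and, times minus the temperature, entropy. A correction of -2.2 kcal/mol leads from this step's barrier of 9.2 kcal/mol in electronic energy to 7.0 kcal/mol in free energy. -0.4 kcal/mol is the entropy term by itself: translation and nearly all rotation of the single molecule carry through to the saddle point unchanged. -1.9 kcal/mol is the median correction over 337 of the class's steps, and -2.3 kcal/mol to -1.3 kcal/mol holds four in five of them; the step told here lies inside that range. On a further step of the class take 1.9 kcal/mol off the electronic barrier and keep a margin of 0.6 kcal/mol: that held in at least four of five counted steps. For this step the median correction gives 7.3 kcal/mol, the computed barrier 7.0 kcal/mol: a gap of 0.3 kcal/mol, inside the margin.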